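Reading the drawing, before anything else. The reactant is `c1cc([C:8]([CH2:4][C:7](=[O:9])[O-:2])=[O:3])co1`. The ring is five-membered, with one oxygen in it. C8 stands on a ring carbon, carries O3 as its carbonyl oxygen, and is bonded to the methylene carbon C4. C4 in turn is bonded to C7, the carboxylate carbon, which bears O9 and O2. The negative charge is drawn on O2. So C4 has a carbon-oxygen group on each side: C8 with O3 on one, C7 with O9 and O2 on the other.

The reaction as drawn is `c1cc([C:8]([CH2:4][C:7](=[O:9])[O-:2])=[O:3])co1>>[O:9]=[C:7]=[O:2].c1cc([C:8](=[CH2:4])[O-:3])co1`. As drawn, from left to right, this step is a loss of carbon dioxide from a beta-keto carboxylate.

Only one bond breaks in the drawing, C7-C4. On the right-hand side, C7 carries O9 and O2 as two double bonds, C4 is a methylene end double-bonded to C8, and the negative charge is drawn on O3. So, reading the drawing alone, O2-C7 rises to a double bond, C4-C8 rises to a double bond, and C8-O3 drops to a single bond. The bond to keep an eye on along the path is C7-C4.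

Conventions for these notes. The setting, unless another is named: electronic energy, B3LYP-D3(BJ)/ma-def2-SVP (with p functions on hydrogen), a conductor-like polarizable continuum model of water, with a barrier measured from the minimum at the reactant end of the path; the geometries were optimised in that medium too. The charges are IAO charges and the bond orders are of Wiberg's kind, in the IAO basis.

What are the length and bond order of C7-C4 near the start of the stretch in which the bonds change? 3% into the stretch of the path in which the bonds change, the electronic energy at B3LYP-D3(BJ)/ma-def2-SVP (with p functions on hydrogen) in a conductor-like polarizable continuum model of water stands at 2.6 kcal/mol above the minimum at the reactant end of the path; C7-C4 is 1.65 Å long (bond order 0.84).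

Where along that stretch does C7-C4 reach the middle of its change? C7-C4 is half changed at 47% of the stretch of the path in which the bonds change.

Back to C7-C4: what are its length and bond order at the next point worth a look? 77% into the stretch of the path in which the bonds change, the electronic energy at B3LYP-D3(BJ)/ma-def2-SVP (with p functions on hydrogen) in a conductor-like polarizable continuum model of water stands at 24.2 kcal/mol above the minimum at the reactant end of the path; C7-C4 is 2.50 Å long (bond order 0.16). The step as a whole comes to a 22.7 kcal/mol reaction energy in electronic energy between the minima at the two ends of the path at B3LYP-D3(BJ)/ma-def2-SVP (with p functions on hydrogen) in a conductor-like polarizable continuum model of water.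

Where does the transition state lie? The transition state lies at 79% of the stretch of the path in which the bonds change.

How high is it? The climb comes out as a barrier that comes to 24.1 kcal/mol in electronic energy above the minimum at the reactant end of the path at B3LYP-D3(BJ)/ma-def2-SVP (with p functions on hydrogen) in a conductor-like polarizable continuum model of water, and right beside it stands a barrier that comes to 23.6 kcal/mol in electronic energy above the minimum at the reactant end of the path at ωB97M-V/def2-TZVP//B3LYP-D3(BJ)/ma-def2-SVP (with p functions on hydrogen) in a conductor-like polarizable continuum model of water. For the record of its shape, the path runs in one stage.

How far has the bond change come at the saddle point? Judged by how far the bond change has come at the transition state, 85% (under 40% early, over 60% late), the transition state is late; the per cent of the stretch says where it lies on the way, which is another measure.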